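Notes to self, one swap on the alkyne. The ylide `C/[N+:7]([CH2-:9])=[CH:3]\[C:5](C)=O` has an acetyl group on C3, two hydrogens on C9 and a methyl group on N7. Its partner in the oxazol-2-yl member is `c1coc(C[C:2]#[CH:8])n1`, a terminal alkyne: C8 carries a hydrogen, and C2 carries a methylene with the oxazole ring on it. In the methoxymethyl member the partner is `COCC[C:2]#[CH:8]`, where the methylene on C2 carries a methoxymethyl group instead. The reaction as drawn is `C/[N+:7]([CH2-:9])=[CH:3]\[C:5](C)=O.c1coc(C[C:2]#[CH:8])n1>>C[N:7]1[CH2:9][C:2](Cc2ncco2)=[CH:8][C@H:3]1[C:5](C)=O`. Two bonds form, C3-C8 and C9-C2, the C3-N7 double bond drops to a single bond, and the former triple bond ends up as a double bond in the ring. The ylide is the same in both members, and a methylene sits on C2 in both. The changed group hangs on that methylene, two bonds away from C2.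

From the structures the forecaster reasoned that neither group was conjugated with the triple bond. It argued that the oxazole ring should pull a little electron density from the alkyne through the methylene and that the methoxymethyl group should behave like a plain alkyl group. The forecaster concluded that the gap between the two barriers would be slight, and it judged the two barriers the same.

Unless the sentence names something else, read every energy as electronic energy at ωB97M-V/def2-TZVP on geometries from B3LYP-D3(BJ)/def2-SVP in the gas phase and every barrier as measured from the separated molecules. The blind forecast that the two barriers would come out about the same does not hold: the barrier in electronic energy above the separated molecules at ωB97M-V/def2-TZVP//B3LYP-D3(BJ)/def2-SVP in the gas phase for the oxazol-2-yl member, 3.5 kcal/mol, is lower than that for the methoxymethyl member, 7.9 kcal/mol. On the size of the gap, the blind forecast of 0.5 kcal/mol for the gap between the two barriers in electronic energy above the separated molecules at ωB97M-V/def2-TZVP//B3LYP-D3(BJ)/def2-SVP in the gas phase came out 3.9 kcal/mol too small. In the calculation, the barrier in electronic energy above the separated molecules at ωB97M-V/def2-TZVP//B3LYP-D3(BJ)/def2-SVP in the gas phase of the oxazol-2-yl member lies 4.4 kcal/mol below that of the methoxymethyl member.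

Now the transition states. The charges are IAO charges and the bond orders are of Wiberg's kind, in the IAO basis, at B3LYP-D3(BJ)/def2-SVP. The changed group hangs off the methylene on C2. The bond to look at then is C9-C2, with C3-C8 beside it. Start with the distances in the optimised structures: C3-C8 at the transition state of the oxazol-2-yl member, 2.45 Å, is longer than C9-C2, 2.32 Å. On the other side, C3-C8 at the transition state of the methoxymethyl member, 2.45 Å, is longer than C9-C2, 2.30 Å. Taking progress in place of distance, at the transition state of the oxazol-2-yl member, C9-C2 and C3-C8 are about equally far along, and at the transition state of the methoxymethyl member, C9-C2 and C3-C8 are about equally far along. For the position on the path, the transition state is early in both members. Across the four carbons that form the new bonds, the two members are about the same in the C3-C8 distance, the C9-C2 distance, the charge on C3, the charge on C9, the charge on C8 and the charge on C2, all at the transition state.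

The oxazol-2-yl member ends at `CC(=O)[C@@H]1C=C(Cc2ncco2)CN1C`, the methoxymethyl member at `COCCC1=C[C@H](C(C)=O)N(C)C1`. Between those end points, the reaction energy in electronic energy between the separate, relaxed molecules of the two sides at ωB97M-V/def2-TZVP//B3LYP-D3(BJ)/def2-SVP in the gas phase for the oxazol-2-yl member, -77.2 kcal/mol, is lower than that for the methoxymethyl member, -73.7 kcal/mol. One more check on the barriers: the barrier in electronic energy above the separated molecules at B3LYP-D3(BJ)/def2-SVP in the gas phase for the oxazol-2-yl member, 0.3 kcal/mol, is lower than that for the methoxymethyl member, 4.6 kcal/mol.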